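Start with the groups on the reacting atoms in the drawing: `C/[N:8]=[CH:1]/[O:7][C:2](=O)c1cccc(C(F)(F)F)c1>>C[N:8]([CH:1]=[O:7])[C:2](=O)c1cccc(C(F)(F)F)c1`. The step drawn here, read from left to right, is a Mumm rearrangement.

On the left stands one molecule, and the four labelled atoms lie along its open-chain part in the order N8, C1, O7, C2. N8 carries a methyl group and a double bond to C1, and it has no hydrogen. C1 carries one hydrogen and is joined to O7 by a single bond. O7 has two neighbours, C1 and C2. C2 is a carbonyl carbon: it holds its own doubly bonded oxygen, which has no label, and it is joined to a benzene ring. That ring has six carbons, and a trifluoromethyl group stands on it with one ring carbon between its point of attachment and the carbon that bears C2. In the reactant, N8 and C2 sit at the two ends of the labelled chain, with no direct bond between them.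

No atom comes in or goes out, so the two sides of the arrow are isomers. N8-C2 forms and O7-C2 breaks. C1-O7 rises to a double bond, and C1-N8 drops to a single bond. The methyl group, the ring with its trifluoromethyl group, the hydrogen on C1 and the carbonyl oxygen on C2 each stay on the atom that held them.

What is new in the product, `C[N:8]([CH:1]=[O:7])[C:2](=O)c1cccc(C(F)(F)F)c1`, is a nitrogen with three carbon neighbours: N8 now bears the methyl group, C1 and C2. C1 is now a formyl carbon, with O7 as its carbonyl oxygen, and N8 stands between two carbonyl groups.

Electronic energies in the gas phase, barriers from the reactant at its lowest located minimum; both levels on geometries from B3LYP-D3(BJ)/def2-SVP. 22.8 kcal/mol at B3LYP-D3(BJ)/def2-SVP, 24.5 kcal/mol at ωB97M-V/def2-TZVP: this step's barrier moves by +1.7 kcal/mol between the two. Eight of ten of the 52 steps of its class computed alike show a move between +0.8 kcal/mol and +2.8 kcal/mol, with a median of +1.9 kcal/mol: this step lies inside that span. What to allow for on a next step of this class computed alike: 1.1 kcal/mol around the barrier at B3LYP-D3(BJ)/def2-SVP with the class's median added, as in eight of ten or more of these steps. This step's own sum, 24.7 kcal/mol, misses its barrier at ωB97M-V/def2-TZVP by 0.2 kcal/mol: within the allowance; without the median added the miss is 1.7 kcal/mol; this step is itself among the 52 steps counted.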